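In `O=[C:9]1[CH:4]=[C:1](Cl)[C@@H:2]1Oc1ccccc1>>O=[C:9]=[CH:4]/[C:1](Cl)=[CH:2]/Oc1ccccc1`, the one bond that has to break is C9-C2. No bond between new partners has to form. The remaining changes run round the ring: C9-C4 rises to a double bond, C1-C2 rises to a double bond, and C4-C1 drops to a single bond. C9 keeps its oxygen, C1 its chlorine and C2 its phenoxy group. The four-membered ring of the reactant is gone from the drawn product, which is an open chain.

As drawn, from left to right, this step is an electrocyclic ring opening of a cyclobutenone to a vinylketene.

Where do the geometries come from? The saddle point and the minima on both sides were optimised at B3LYP-D3(BJ)/def2-SVP, and every other level named here is a single point on those geometries.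

How high is the barrier on those geometries, and how far does the number differ from one level to another? Energies need a convention before either question can be settled. The level is B3LYP-D3(BJ)/def2-SVP in the gas phase and the energies are given in electronic energy, unless something else is named; a barrier is counted from the reactant at its lowest located minimum.

Which way does each shift go, and by how much? Take a single point that keeps the basis set and carries the same functional name: going from B3LYP-D3(BJ)/def2-SVP to B3LYP/def2-SVP//B3LYP-D3(BJ)/def2-SVP, in electronic energy in the gas phase, raises the barrier, counted from the reactant at its lowest located minimum, by 2.1 kcal/mol.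

What does a second name do on that basis set? Here, going from B3LYP-D3(BJ)/def2-SVP to PBE0-D3(BJ)/def2-SVP//B3LYP-D3(BJ)/def2-SVP, in electronic energy in the gas phase, raises the barrier, counted from the reactant at its lowest located minimum, by 2.8 kcal/mol.

And that same name on the other basis set? In this case, going from B3LYP-D3(BJ)/def2-SVP to PBE0-D3(BJ)/def2-TZVP//B3LYP-D3(BJ)/def2-SVP, in electronic energy in the gas phase, raises the barrier, counted from the reactant at its lowest located minimum, by 2.2 kcal/mol.

What remains is a third name, on two basis sets. For the one, going from B3LYP-D3(BJ)/def2-SVP to ωB97X-D/6-311+G(d,p)//B3LYP-D3(BJ)/def2-SVP, in electronic energy in the gas phase, raises the barrier, counted from the reactant at its lowest located minimum, by 4.6 kcal/mol. For the other, going from B3LYP-D3(BJ)/def2-SVP to ωB97X-D/def2-SVP//B3LYP-D3(BJ)/def2-SVP, in electronic energy in the gas phase, raises the barrier, counted from the reactant at its lowest located minimum, by 5.3 kcal/mol.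

Where, then, do the barriers themselves stand? The barrier in electronic energy above the reactant at its lowest located minimum in the gas phase, always with the saddle point and the minima on both sides as optimised at B3LYP-D3(BJ)/def2-SVP, comes to 19.9 kcal/mol at B3LYP-D3(BJ)/def2-SVP, 22.0 kcal/mol at B3LYP/def2-SVP, 22.6 kcal/mol at PBE0-D3(BJ)/def2-SVP, 22.1 kcal/mol at PBE0-D3(BJ)/def2-TZVP, 24.5 kcal/mol at ωB97X-D/6-311+G(d,p) and 25.2 kcal/mol at ωB97X-D/def2-SVP.

What of the two sides of the step, the closed ring and the open chain? The geometry's own level gives a -3.6 kcal/mol reaction energy in electronic energy between the separate, relaxed molecules of the two sides at B3LYP-D3(BJ)/def2-SVP in the gas phase. The single point that keeps the basis set gives a -4.0 kcal/mol reaction energy in electronic energy between the separate, relaxed molecules of the two sides at B3LYP/def2-SVP//B3LYP-D3(BJ)/def2-SVP in the gas phase. The second name comes with a 0.7 kcal/mol reaction energy in electronic energy between the separate, relaxed molecules of the two sides at PBE0-D3(BJ)/def2-SVP//B3LYP-D3(BJ)/def2-SVP in the gas phase, and on its other basis set with a -0.4 kcal/mol reaction energy in electronic energy between the separate, relaxed molecules of the two sides at PBE0-D3(BJ)/def2-TZVP//B3LYP-D3(BJ)/def2-SVP in the gas phase. The third name ends the list with a 0.5 kcal/mol reaction energy in electronic energy between the separate, relaxed molecules of the two sides at ωB97X-D/6-311+G(d,p)//B3LYP-D3(BJ)/def2-SVP in the gas phase and a 1.0 kcal/mol reaction energy in electronic energy between the separate, relaxed molecules of the two sides at ωB97X-D/def2-SVP//B3LYP-D3(BJ)/def2-SVP in the gas phase.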